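`COC[N:9]=[N+:5]=[N-:4].C/[CH:8]=[CH:3]\[N+](=O)[O-]`

Question: what number is "the barrier" of the step below, and from what is it counted?

The ring of five reacting atoms, N9, N5, N4, C8 and C3, stands labelled in the reaction as drawn: `COC[N:9]=[N+:5]=[N-:4].C/[CH:8]=[CH:3]\[N+](=O)[O-]>>COC[N:9]1[N:5]=[N:4][C@H:8](C)[C@@H:3]1[N+](=O)[O-]`. N9, N5 and N4 are the three nitrogens of the chain, and N9 carries the methoxymethyl group. C3 and C8 are the two carbons of the double bond: C3 carries the nitro group and C8 the methyl group. Two bonds form, N9-C3 and N4-C8. C3-C8 drops to a single bond, and N9-N5 drops to a single bond. The product keeps the reacting atoms joined as a ring.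

The step drawn here, read from left to right, is a 1,3-dipolar cycloaddition of an azide to an alkene.

Three things are open from the structures alone. How high does the saddle point stand? Does that number move when the kind of energy changes? Does it move when the count starts from another point?

Energies are given in electronic energy at ωB97M-V/def2-TZVP//B3LYP-D3(BJ)/def2-SVP in the gas phase and a barrier is counted from the separated molecules, unless something else is named. For the bare electronic energy, the saddle point carries a barrier of 19.8 kcal/mol in electronic energy above the separated molecules at ωB97M-V/def2-TZVP//B3LYP-D3(BJ)/def2-SVP in the gas phase.

Now the kinds of energy, one at a time. Zero-point energy is the vibrational energy that a molecule keeps even in its lowest vibrational state. With that term included, the calculation arrives at a barrier of 21.1 kcal/mol in electronic energy with zero-point energy above the separated molecules at ωB97M-V/def2-TZVP//B3LYP-D3(BJ)/def2-SVP in the gas phase. Next comes a barrier of 20.4 kcal/mol in enthalpy above the separated molecules at ωB97M-V/def2-TZVP//B3LYP-D3(BJ)/def2-SVP in the gas phase. The step to free energy brings a barrier of 34.7 kcal/mol in free energy (harmonic, 1 atm) above the separated molecules at ωB97M-V/def2-TZVP//B3LYP-D3(BJ)/def2-SVP in the gas phase. The treatment of the low modes brings a barrier of 35.0 kcal/mol in free energy (low modes after Grimme, 1 atm) above the separated molecules at ωB97M-V/def2-TZVP//B3LYP-D3(BJ)/def2-SVP in the gas phase. The standard state is the remaining choice. With harmonic modes, the other standard state brings a barrier of 32.8 kcal/mol in free energy (harmonic, 1 M) above the separated molecules at ωB97M-V/def2-TZVP//B3LYP-D3(BJ)/def2-SVP in the gas phase. With the treated low modes, it brings a barrier of 33.1 kcal/mol in free energy (low modes after Grimme, 1 M) above the separated molecules at ωB97M-V/def2-TZVP//B3LYP-D3(BJ)/def2-SVP in the gas phase.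

From where is the count made? Each barrier so far starts from the separated molecules. The two partners also form a complex at the reactant end of the path, and that minimum is a starting point of its own. From this complex, the saddle point has a barrier of 25.9 kcal/mol in electronic energy above the complex of the two partners at ωB97M-V/def2-TZVP//B3LYP-D3(BJ)/def2-SVP in the gas phase. The harmonic free energy from the same complex comes to a barrier of 30.1 kcal/mol in free energy (harmonic, 1 atm) above the complex of the two partners at ωB97M-V/def2-TZVP//B3LYP-D3(BJ)/def2-SVP in the gas phase. The low-mode treatment from this complex comes to a barrier of 28.5 kcal/mol in free energy (low modes after Grimme, 1 atm) above the complex of the two partners at ωB97M-V/def2-TZVP//B3LYP-D3(BJ)/def2-SVP in the gas phase.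

How far apart do the two zeros lie? Counted from the complex of the two partners the barrier in electronic energy at B3LYP-D3(BJ)/def2-SVP in the gas phase is 8.8 kcal/mol higher than counted from the separated molecules. The depth of the complex is no sharp number here: in a double-zeta basis close partners borrow each other's basis functions, and that lowers both the complex and the transition state by a few kcal/mol against the separated molecules.

Where does the step lead? The step has a reaction energy of -27.8 kcal/mol in electronic energy between the minima at the two ends of the path at ωB97M-V/def2-TZVP//B3LYP-D3(BJ)/def2-SVP in the gas phase. It also has a reaction energy of -21.2 kcal/mol in electronic energy between the minima at the two ends of the path at B3LYP-D3(BJ)/def2-SVP in the gas phase.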